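The step is `C/[C:4](N)=[N:2]/[CH2:9][NH:8]C>>C[C:4](N)([N:2]=[CH2:9])[NH:8]C`, and as drawn a methyl group and an amino group sit on C4, two hydrogens on C9, and a methyl group and one hydrogen on N8. What changes in this step is this: a carbon-nitrogen bond forms, a carbon-nitrogen bond breaks, a carbon-nitrogen single bond becomes a double bond and a carbon-nitrogen double bond becomes a single bond; the class of this step holds steps that start from one molecule, taken from a public data set and computed anew, that share one pattern of such changes with it. The sorting looks at the changing bonds and at which of them share an atom, at nothing beyond in the molecule; the members hold up to 10 non-hydrogen atoms.

What is the reactant? It is an amidine: C4 carries the amino group and a double bond to N2. N2 bears no hydrogen, and its other bond runs to the methylene carbon C9. C9 in turn carries the methylamino group, whose nitrogen is N8.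

How far apart are the atoms that have to meet? N8 and C4 lie in the same molecule, three bonds apart along the chain through C9 and N2.

Which bonds change? N8-C4 forms and C9-N8 breaks. C4-N2 drops to a single bond, and C9-N2 rises to a double bond.

What shape do the reacting atoms take at the saddle point? There C4, N2, C9 and N8 form a ring of four atoms.

What is new in the product? It is an isomer of the reactant and an imine, with C9 as a methylene end on N2. C4 now bears three nitrogens and its methyl group, and one of those nitrogens is N8, as a methylamino group.

The geometries come from B3LYP-D3(BJ)/def2-SVP; the barriers, electronic energies in the gas phase, count from the minimum at the reactant end of the path.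

Between B3LYP-D3(BJ)/def2-SVP and ωB97M-V/def2-TZVP this step's barrier moves by -2.3 kcal/mol: from 70.1 kcal/mol to 67.8 kcal/mol. Over 116 steps of the class, computed alike, that change has a median of -1.3 kcal/mol; its middle eight tenths run from -3.4 kcal/mol to +0.4 kcal/mol: this step lies inside that span. A median move of -1.3 kcal/mol is less than the scatter around it: the allowance counts for more than the median; take the barrier at B3LYP-D3(BJ)/def2-SVP of a next step computed alike and add the median of its class; the barrier at ωB97M-V/def2-TZVP should lie within 2.1 kcal/mol of that: it held in eight of ten or more of these steps. This step's own two misses: 2.3 kcal/mol with nothing added, 1.0 kcal/mol with the median added (68.8 kcal/mol against 67.8 kcal/mol); the second is within the allowance. The 116 steps counted include this step.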